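Notes to self on the formyl hydrogen shift in `O=CNC=O`. What the forecaster could see: the two drawn structures, the list of bonds that change, and what kind of energy was being asked for. What it could not see: any number from the calculation.

The reaction as drawn is `O=CN[CH:6]=[O:1]>>O=C[NH+]=[C-:6][OH:1]`. H6 starts on the formyl carbon C6 and ends on the carbonyl oxygen O1. So C6-H6 breaks and O1-H6 forms. The reacting atoms O1, C6 and H6 make a ring of three atoms at the transition state. In the product `O=C[NH+]=[C-:6][OH:1]` C6 carries a formal negative charge and a hydroxyl group, and the neighbouring nitrogen carries a formal positive charge. The nitrogen also holds a second formyl group, untouched by the step.

Now the forecast. The forecaster reasoned that a hydrogen moving between two directly bonded atoms should be very costly. It reasoned that H6 would have to bridge the carbon-oxygen bond at an acute angle, and that the carbon-oxygen bond would have to lengthen as H6 crosses. The forecaster noted that nothing in the molecule could serve as a relay or a base to open up the geometry. The forecaster thought the second formyl group would pull the nitrogen lone pair toward itself, so that C6 in the product should receive weaker support from nitrogen. The forecaster concluded that the product would be poorly stabilised and that the barrier should sit toward the upper end for shifts of this kind. The forecaster expected the product to lie well above the reactant, and it reasoned that the transition state should therefore look like the product. It pictured the bond from carbon to H6 as already well stretched and expected the bond from oxygen to H6 to be substantially formed, with the carbon distance guessed as the longer of the two.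

Next, geometry from the calculation. On the overall course, the path runs in one stage. The bond to be given up starts with a C6-H6 distance of 1.12 Å at the reactant end of the path. The saddle point shows 1.22 Å for O1-H6 and 1.24 Å for C6-H6 at the transition state. The new bond settles at an O1-H6 distance of 0.97 Å at the product end of the path.

To see how far the bonding has changed I need bond orders and charges; charges are IAO charges and bond orders are Wiberg bond orders in the IAO basis, at B3LYP-D3(BJ)/def2-SVP. The calculation gives a bond order of 0.32 for O1-H6 at the transition state and a bond order of 0.53 for C6-H6. The carbonyl bond shows a bond order of 1.62 for C6-O1. As progress, O1-H6 has made 32% of its change in bond order, and C6-H6 has made 40% of its change in bond order. As an average, the two forming and breaking bonds have made 36% of their change in bond order on average. The calculation also gives a synchronicity of 0.88 at the transition state.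

Charges on the three ring atoms, for my own picture of what kind of hydrogen is moving. The migrating atom goes from H6 with a charge of 0.10 e at the reactant end of the path to H6 with a charge of 0.37 e at the transition state. The carbon goes from C6 with a charge of 0.32 e at the reactant end of the path to C6 with a charge of 0.07 e at the transition state. The oxygen goes from O1 with a charge of -0.41 e at the reactant end of the path to O1 with a charge of -0.48 e at the transition state.

Now the energies, with the convention stated once: energies are given in electronic energy at ωB97M-V/def2-TZVP//B3LYP-D3(BJ)/def2-SVP in the gas phase, unless something else is named, and a barrier is counted from the minimum at the reactant end of the path. The calculation gives a 75.4 kcal/mol barrier in electronic energy above the minimum at the reactant end of the path at ωB97M-V/def2-TZVP//B3LYP-D3(BJ)/def2-SVP in the gas phase. For the whole step it gives a reaction energy of 35.4 kcal/mol in electronic energy between the minima at the two ends of the path at ωB97M-V/def2-TZVP//B3LYP-D3(BJ)/def2-SVP in the gas phase.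

Verdicts, item by item. On the height: the blind forecast of 78.0 kcal/mol for the barrier in electronic energy above the minimum at the reactant end of the path at ωB97M-V/def2-TZVP//B3LYP-D3(BJ)/def2-SVP in the gas phase came out 2.6 kcal/mol too high. On the forming bond: the blind forecast of 1.27 Å for O1-H6 at the transition state came out 0.05 Å too long, which counts as a hit. On the breaking bond: the forecast of 1.33 Å for C6-H6 came out 0.09 Å too long, which counts as a hit. On where the saddle point sits along the path: the blind forecast that the transition state would be late does not hold: the saddle point is early.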